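What did the forecaster have to go on? Only the drawn structures, the list of bonds that change, and the question asked; no energy, no length and no bond order from any calculation. The reaction as drawn is `N#CC[N:1]=[N+:3]=[N-:7].CO[C:5](C)=[CH2:2]>>CO[C@:5]1(C)[N:1](CC#N)[N:3]=[N:7][CH2:2]1`, and partner A is `N#CC[N:1]=[N+:3]=[N-:7]`, which bears N1, N3 and N7, and partner B is `[CH2:2]=[C:5](C)OC`, which bears C2 and C5. Reading the drawing is free to anyone. N1 carries the cyanomethyl group, N3 is the middle nitrogen and N7 the end one. C5 carries a methyl and a methoxy group, and C2 is the methylene end. N1-C5 forms and N7-C2 forms, and the product holds a ring of five atoms.

From the structures alone the forecaster reasoned that the methoxy group would push electron density toward C2. It reasoned that the cyanomethyl group would draw density out of the azide and should leave N7 as the site most ready to accept it. The strongest contact was therefore expected between C2 and N7, and the forecaster expected that bond to be the shorter of the two at the saddle point. The forecaster thought that the approach of N1 to C5 would be less driven, so this distance was expected to stay the longer one. For the barrier, the forecaster argued that the two partners should suit each other electronically. It reasoned that the cost would come mainly from bending the azide and deforming the alkene, and it guessed its height from that. The forecaster assumed that the reaction would release much energy, so the saddle point should come early.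

What has to be known to begin with? The geometry of the saddle point, where the reacting atoms form a ring of five. Take the bond at the substituted carbon: the optimised structure has an N1-C5 distance of 2.34 Å at the transition state, against an N1-C5 distance of 1.47 Å at the product end of the path. On this distance, the blind forecast of 2.45 Å for N1-C5 at the transition state came out 0.11 Å too long, which counts as a hit. And the bond at the methylene end? There the calculation finds an N7-C2 distance of 2.05 Å, and an N7-C2 distance of 1.47 Å at the product end of the path. The blind forecast of 2.12 Å for N7-C2 at the transition state came out 0.07 Å too long, which counts as a hit. The motion across the saddle point has a single imaginary frequency of 334i cm-1, and in it N7-C2 makes up 71% of the stretching of the two forming bonds in the imaginary mode.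

Lengths alone do not say how much bonding there is. What is the yardstick? Here the bond orders are of Wiberg's kind, in the IAO basis and the charges are IAO charges, at B3LYP-D3(BJ)/def2-SVP. On that yardstick, the bond order of N1-C5 at the transition state, 0.20, is smaller than that of N7-C2, 0.43. The old multiple bonds can be asked the same thing: the saddle point shows C5-C2 with a bond order of 1.43 at the transition state and N3-N7 with a bond order of 2.04. In which direction does charge move between the molecules? In the computed structure partner B has given up 0.23 e of charge at the transition state. The frontier orbitals can be put beside this: the gap from the HOMO of partner B to the LUMO of partner A at B3LYP-D3(BJ)/def2-SVP, 4.6 eV, is smaller than the gap from the HOMO of partner A to the LUMO of partner B at B3LYP-D3(BJ)/def2-SVP, 8.9 eV.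

How far along the way is all this? The two forming bonds have made 32% of their change in bond order on average at the transition state, and the path runs in one stage. As to where the saddle point lies, the blind forecast that the transition state would be early holds: the transition state is early.

That leaves the energies, and a convention must be fixed for them: unless something else is named, an energy here is an electronic energy at M06-2X/def2-TZVP on geometries from B3LYP-D3(BJ)/def2-SVP in the gas phase, and a barrier is counted from the complex of the two partners. What does ring closure return? Between the ends the computed path shows a reaction energy of -22.7 kcal/mol in electronic energy between the minima at the two ends of the path at M06-2X/def2-TZVP//B3LYP-D3(BJ)/def2-SVP in the gas phase. How high is the climb? It comes out as a barrier of 27.1 kcal/mol in electronic energy above the complex of the two partners at M06-2X/def2-TZVP//B3LYP-D3(BJ)/def2-SVP in the gas phase. Concerning this height, the blind forecast of 17.5 kcal/mol for the barrier in electronic energy above the complex of the two partners at M06-2X/def2-TZVP//B3LYP-D3(BJ)/def2-SVP in the gas phase came out 9.6 kcal/mol too low.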